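`[CH2:8]1[CH:4]([NH:1]S(=O)(c2cc(ccc2)C(Nc2ccc(cc2)F)=O)=O)[CH2:6][CH2:2][N:7]([CH2:5]1)[CH3:3]`

I begin with what hangs on the ring. A sulfonamide nitrogen, N1, sits on C4, and a methyl group, C3, sits on N7. Now I draw the whole molecule: `[CH2:8]1[CH:4]([NH:1]S(=O)(c2cc(ccc2)C(Nc2ccc(cc2)F)=O)=O)[CH2:6][CH2:2][N:7]([CH2:5]1)[CH3:3]`. From N1 I follow a long arm. It runs through a sulfonyl group to a benzene ring, and that ring carries an amide ending in a fluorinated benzene ring. I leave that arm aside and watch the ring. What happens here is a piperidine ring moving out of its chair. I trace the moving atoms: C5-C8-C4-C6-C2-N7. A bond from N7 back to C5 closes the loop. C4 and N7 face each other across it. C2, C5, C6 and C8 are plain methylene groups. The bonds at N7 go to C2, C5 and C3. A neural network potential named OrbMol v2 provided energies and geometries. The drawing leaves me with questions. Which way do N1 and C3 point in the chair? Which chair does the path begin from? What form does the ring reach? Does its pucker change along the way? What happens to the angles at N7? What does the climb cost? In the chair, N1 on C4 is equatorial and C3 on N7 is axial. The path starts from this chair, which need not be the lower one. From the chair the ring goes over to a boat-like form. The total pucker of the ring goes from 0.55 Å in the chair to 0.56 Å at the transition state and to 0.72 Å in the boat-like form. The total of the bond angles around N7 reads 338° at the saddle, against about 335° in the chair and about 340° in the boat-like form. The potential imitates ωB97M-V in def2-TZVPD. I turn to the energies. Counting starts at the starting minimum, with gas-phase electronic energy. I write down a climb of 12.1 kcal/mol to the saddle point. One starting conformer underlies the barrier. Beside it I note a barrier of 4.6 kcal/mol for the way back. Counted from the start, the final form is 7.5 kcal/mol higher. The step ends before the opposite chair, which was left out.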